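The problem as it is set: the aminal splits into an imine and a methylated hydrazine, `C[N:2](N)[CH:7](C)[NH:6][CH3:1]>>[H]/[N:6]=[CH:7]/C.C[N:2](N)[CH3:1]`. How high is the barrier of this step, and what is its reaction energy? The convention for the answer is this: barriers are counted from the reactant as the data set optimised it on its own; unless something else is named they are given in electronic energy, in the gas phase, at B3LYP-D3/TZVP. The RGD1 data set gives the energies, at B3LYP-D3/TZVP; ours, on the set's geometries, are the bond orders and charges, at B3LYP-D3(BJ)/def2-SVP; the set assigned the saddle point to this reaction with a trained classifier, and it reports no path followed from it at a DFT level.

What has to be known before any energy can be named? Which bonds change. In the reactant `[CH3:1][NH:6][CH:7](C)[N:2](C)N` the carbon C7 carries two nitrogens, N6 and N2, and N6 carries the methyl carbon C1. In the products `[H]/[N:6]=[CH:7]/C` and `C[N:2]([CH3:1])N` the methyl carbon sits on N2. So C1-N2 forms, C1-N6 breaks and C7-N2 breaks, and C7-N6 rises to a double bond. The four reacting atoms C1, N6, C7 and N2 make a ring of four atoms at the saddle point.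

What would one say from the structures alone? The forecaster reasoned that a methyl group is a poor migrating group in a four-centre shift. It reasoned that a methyl carbon, unlike a hydrogen, could not bond well to both nitrogens at once, so that long and weak partial bonds would be needed on both sides. The forecaster thought that the lone pair on N6 would push and the hydrazine nitrogen would pull at the aminal carbon, which should ease the cost somewhat. The forecaster concluded that the cost of the methyl shift would remain and that the barrier should lie where other forbidden alkyl shifts lie. On the geometry, the forecaster pictured a methyl transfer close to symmetric, with C1-N6 stretched. It expected C7-N2 to be stretched about as much, since it thought that imine formation and methyl transfer would go in step.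

How high is the climb, then? The calculation gives a barrier in electronic energy at B3LYP-D3/TZVP in the gas phase (above the reactant as the data set optimised it on its own) that comes to 82.2 kcal/mol. On the barrier: the blind forecast of 55.0 kcal/mol for the barrier in electronic energy at B3LYP-D3/TZVP in the gas phase (above the reactant as the data set optimised it on its own) came out 27.2 kcal/mol too low.

What does the ring look like at the saddle point? The calculation gives lengths of 2.05 Å for C1-N2 and 2.30 Å for C1-N6 and 1.54 Å for C7-N2 at the transition state. On the bond from the methyl carbon to the amine nitrogen: the forecast of 2.05 Å for C1-N6 came out 0.25 Å too short. On the bond at the aminal carbon: the forecast of 2.00 Å for C7-N2 came out 0.46 Å too long.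

Lengths alone do not say how much bonding is left, and for that a definition is needed: bond orders are Wiberg bond orders in the IAO basis and charges are IAO charges, at B3LYP-D3(BJ)/def2-SVP on the data set's geometries. How far has each bond come? For the methyl carbon, C1-N2 stands at 44% of its change in bond order at the transition state, and C1-N6 stands at 56% of its change in bond order. For the aminal carbon, C7-N2 stands at 13% of its change in bond order. The comparison of the two breaking bonds is plain: the bond order of C7-N2 at the transition state, 0.83, is larger than that of C1-N6, 0.45. The bond that becomes the imine double bond shows a bond order of 1.16 for C7-N6 at the transition state. How evenly is the change spread over the ring? The calculation gives a synchronicity of 0.68 at the transition state, and the three forming and breaking bonds have made 38% of their change in bond order on average at the transition state.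

Where does the charge sit while the methyl group hangs between two nitrogens? The calculation puts -0.30 e on C1 and -0.63 e on N6.

What remains is the balance of the two sides. The calculation gives a reaction energy of 13.1 kcal/mol in electronic energy at B3LYP-D3/TZVP in the gas phase (between the molecules of the two sides, each as the data set optimised it on its own). For the way back it gives a reverse barrier of 69.1 kcal/mol in electronic energy at B3LYP-D3/TZVP in the gas phase (above the separate products, each as the data set optimised it on its own).

Answer: a barrier of 82.2 kcal/mol in electronic energy at B3LYP-D3/TZVP in the gas phase (above the reactant as the data set optimised it on its own); a reaction energy of 13.1 kcal/mol in electronic energy at B3LYP-D3/TZVP in the gas phase (between the molecules of the two sides, each as the data set optimised it on its own).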